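Two groups stand on the ring of `C[n:4]1[n:9][n:3][c:2](CC(F)(F)F)[n:5]1`: a methyl group on N4 and, on C2, a methylene carbon that carries a trifluoromethyl group. The reaction as drawn is `C[n:4]1[n:9][n:3][c:2](CC(F)(F)F)[n:5]1>>C[N-:4][N+:5]#[C:2]CC(F)(F)F.[N:9]#[N:3]`. As drawn, from left to right, this step is a loss of dinitrogen from a 2,5-disubstituted tetrazole to a nitrile imine.

The reactant is a five-membered ring of four nitrogens and one carbon. Read round from the methyl-bearing atom, the ring runs N4, N9, N3, C2, N5 and back to N4. The two substituted ring atoms are separated by N5 on one side and by the pair N9 and N3 on the other, and these three nitrogens bear no substituent. The trifluoromethyl group lies outside the ring, its carbon two bonds from C2. Two ring bonds break, C2-N3 and N4-N9, and each of them ends at a substituted ring atom. They flank N9-N3, so the ring opens at two places and gives two fragments. One fragment is dinitrogen, `[N:9]#[N:3]`, made of N9 and N3 with a triple bond between them; it holds neither the methyl group nor the fluorines. The other fragment, `C[N-:4][N+:5]#[C:2]CC(F)(F)F`, is an open chain of C2, N5 and N4, with the methyl group at one end and the methylene carbon at the other. What is new in it is the triple bond drawn for C2-N5, with a formal positive charge on N5 and a formal negative charge on N4.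

On geometries from B3LYP-D3(BJ)/def2-SVP throughout: electronic energies in the gas phase, with barriers from the reactant at its lowest located minimum. The barrier of this step: 45.1 kcal/mol at B3LYP-D3(BJ)/def2-SVP; 52.4 kcal/mol at ωB97M-V/def2-TZVP; the move, +7.3 kcal/mol. Over 125 steps of the class, computed alike, that change has a median of +7.9 kcal/mol; its middle eight tenths run from +6.8 kcal/mol to +9.0 kcal/mol: this step lies inside that span. In eight of ten or more of these steps the class's median, added to the barrier at B3LYP-D3(BJ)/def2-SVP, gave the barrier at ωB97M-V/def2-TZVP to within 1.1 kcal/mol: on a next step of the class computed alike allow for that much. Held against this step: the sum, 53.0 kcal/mol, lies 0.6 kcal/mol from the barrier at ωB97M-V/def2-TZVP, 52.4 kcal/mol: inside the allowance.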